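`C=C/[CH:9]=[CH:5]\[CH:7]=[CH:4]/[CH2:2]C1CCC1>>C=C[CH2:9]/[CH:5]=[CH:7]\[CH:4]=[CH:2]\C1CCC1`

`C=C/[CH:9]=[CH:5]\[CH:7]=[CH:4]/[CH2:2]C(=O)N(C)C>>C=C[CH2:9]/[CH:5]=[CH:7]\[CH:4]=[CH:2]\C(=O)N(C)C`

As drawn, from left to right, either reaction is a [1,5]-sigmatropic hydrogen shift.

The single change between the two structures is the group on C2: a cyclobutyl group in the cyclobutyl member, a dimethylcarbamoyl group in the dimethylcarbamoyl member. The cyclobutyl group is a saturated ring of four carbons, joined to the chain through one ring carbon. The dimethylcarbamoyl group is joined through its carbonyl carbon, and that carbon carries a nitrogen with two methyl groups. The rest of the two molecules is drawn alike. Each reactant is an open carbon chain with three double bonds in a row: a vinyl group on C9, then a double bond between C9 and C5, and another between C7 and C4, with a single bond joining C5 to C7. C4 is bonded to C2, a methylene carbon that holds H2 and the varied group. In both members H2 moves from C2 to C9: H2-C2 breaks and H2-C9 forms. C2-C4 rises to a double bond, and C7-C5 rises to a double bond. C4-C7 drops to a single bond, and C5-C9 drops to a single bond. The varied group therefore stands on an atom that loses a bond. Each product is a diene running from C5 to C2, with the varied group on its end carbon C2, joined through the methylene carbon C9 to the vinyl group.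

One set of geometries, from the gas phase, serves both media; at 1.0 kcal/mol or less a gap counts as too close to call; a barrier means, for both members, the height above the reactant at its lowest located minimum; all barriers here are electronic energies from one level, B3LYP-D3(BJ)/def2-SVP. The barriers in the gas phase are 39.7 kcal/mol for the cyclobutyl member and 36.5 kcal/mol for the dimethylcarbamoyl member; between the two lies a gap of 3.2 kcal/mol, the dimethylcarbamoyl member being the lower. The cyclobutyl member's barrier stands at 40.2 kcal/mol and the dimethylcarbamoyl member's at 37.0 kcal/mol in a conductor-like polarizable continuum model of toluene: the dimethylcarbamoyl member has the lower barrier, by 3.2 kcal/mol. The barriers move by +0.5 kcal/mol for the cyclobutyl member and by +0.5 kcal/mol for the dimethylcarbamoyl member between the gas phase and the conductor-like model of toluene: taken as the dimethylcarbamoyl member's barrier less the cyclobutyl member's, the gap is -3.2 kcal/mol before the change and after, the same to the tenth. Across 243 counted pairs of 139 reactions in this class, a single barrier moves by a median of 0.3 kcal/mol, the gap of a pair by a median of 0.1 kcal/mol, signs left aside; eight of ten gaps stay within 0.2 kcal/mol; taken over the 113 pairs whose gap is called in the gas phase: the same order in the conductor-like model of toluene in 109, the other order in none, too close to call in 4; the class's count takes in this pair too. When a further pair of the class is taken up, what the gap is in the gas phase serves as the estimate in the conductor-like model of toluene, and eight of ten stay within 0.2 kcal/mol of that; a single barrier is another matter: its median move, 0.3 kcal/mol, is at least twice the gap's, 0.1 kcal/mol; these numbers leave aside how near the continuum model comes to the truth. For this pair the gap's move is 0.0 kcal/mol: within the 0.2 kcal/mol that covers eight cases of ten; the order of the two holds, with the dimethylcarbamoyl member the lower in the gas phase as in the conductor-like model of toluene.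

How often such an estimate holds was counted on some computed cases of the class; for further cases it may hold less often.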